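`C[C:7](C(N)(N)C[CH3:2])=[O:6]`

Two bonds have to be made, C2-C7 and O6-H2, and one has to be broken, C2-H2. The starting molecule is the open-chain ketone `CCC(N)(N)C(C)=O`, written with labels as `C[C:7](C(N)(N)C[CH3:2])=[O:6]`. Its carbonyl carbon C7 carries a methyl group, the oxygen O6 and a quaternary carbon that holds two amino groups. That quaternary carbon also carries an ethyl group, and the terminal carbon of this ethyl group is C2, to which H2 is attached. The product `C[C:7]1([OH:6])[CH2:2]CC1(N)N` is a ring of four carbon atoms as drawn, made up of C7, the diamino carbon, the methylene carbon and C2. In it C7 bears a hydroxyl group made of O6 and the former H2. As drawn, C7-O6 drops to a single bond. The whole change is `C[C:7](C(N)(N)C[CH3:2])=[O:6]>>C[C:7]1([OH:6])C(N)(N)C[CH2:2]1`. The reacting atoms C2, H2, O6 and C7 form a ring of four atoms at the transition state.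

The structures leave several things open. Do the bonds change in one stage or in several? Where on the path does the transition state lie? Which of the changing bonds has come furthest there? How high is the barrier?

Two conventions are needed for what comes next. For the bonds, the charges are IAO charges and the bond orders are of Wiberg's kind, in the IAO basis. For the energies, energies are given in electronic energy at B3LYP-D3(BJ)/def2-SVP in the gas phase, unless something else is named, and a barrier is counted from the minimum at the reactant end of the path.

The path is followed from the reactant end, and the things to look at are the distance from C2 to C7, the distance from H2 to O6, and the bond that still holds H2 on carbon. In the calculation, 1% into the stretch of the path in which the bonds change, the electronic energy at B3LYP-D3(BJ)/def2-SVP in the gas phase stands at 34.9 kcal/mol above the minimum at the reactant end of the path; C2-C7 is 2.25 Å long (bond order 0.04), O6-H2 is 1.86 Å long (0.01), C2-H2 is 1.08 Å long (0.86).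

The next place to look lies in the middle of the stretch, with the same three contacts in view. There, 50% into that stretch the energy stands at 78.1 kcal/mol; C2-C7 is 1.96 Å long (bond order 0.24), O6-H2 is 1.52 Å long (0.06), C2-H2 is 1.22 Å long (0.52).

On the number of stages, along the path the bonds change in one stage. Each bond has its own midpoint of change. For the bond that breaks, C2-H2 is half changed at 52% of the stretch of the path in which the bonds change. For the ring-closing bond, C2-C7 is half changed at 64% of that stretch, and for the new bond to oxygen, O6-H2 is half changed at 70% of that stretch.

The location of the saddle point is the next question: the transition state lies at 63% of that stretch. Measured by the bonds themselves, judged by how far the bond changes have come, the transition state is central. How do the three bonds compare at that point? The computed bond orders show that at the transition state, C2-H2 is further along than C2-C7, and that at the transition state, O6-H2 is less advanced than C2-H2.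

What remains is the height of the climb. The path's own top corresponds to a barrier in electronic energy above the minimum at the reactant end of the path at B3LYP-D3(BJ)/def2-SVP in the gas phase that comes to 88.3 kcal/mol. A single-point energy on the same geometries yields a barrier in electronic energy above the minimum at the reactant end of the path at ωB97M-V/def2-TZVP//B3LYP-D3(BJ)/def2-SVP in the gas phase that comes to 86.2 kcal/mol.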